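I start from the drawing: `Fc1ccccc1[C:5]([CH:1]=[C:4]=[O:3])=[O:2].FC(F)(F)[CH:7]=[O:10]>>Fc1ccccc1[C:5]1=[CH:1][C:4](=[O:3])[O:10][C@@H:7](C(F)(F)F)[O:2]1`. The forecaster reasoned that a chain of four atoms, from O2 through C5 and C1 to C4, would meet the pair C7 and O10. As drawn, from left to right, this step is a [4+2] cycloaddition of an alpha-oxoketene with a carbonyl compound to a 1,3-dioxin-4-one. Partner A is `[O:3]=[C:4]=[CH:1][C:5](=[O:2])c1ccccc1F`, which bears C1, O2, O3, C4 and C5, and partner B is `[O:10]=[CH:7]C(F)(F)F`, which bears C7 and O10.

I read the structures before anything else. C5 bears the fluorophenyl ring. C1 carries one hydrogen. C4 is the ketene carbon, and O3 sits on it. C7 bears the trifluoromethyl group and one hydrogen. Two bonds must form: O2-C7 and C4-O10. The product is a six-membered ring. O3 stays outside that ring as a carbonyl oxygen.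

Now the forecaster's line. The forecaster reasoned that C4 would be strongly electrophilic and open to a lone pair on O10. It reasoned that O2 would be a weak nucleophile, the oxygen of a conjugated ketone. The forecaster concluded that C4-O10 should be the short contact at the saddle point and that O2-C7 should stay clearly long. The forecaster reasoned that a reactive cumulene making two strong carbon-oxygen bonds should react readily. The forecaster expected both forming bonds to stay longer than their final values, and it reasoned that one of them would already be substantially developed. It concluded that the transition state should sit centrally between reactant and product.

I set that aside and go to the calculation. First the convention: barriers are counted from the complex of the two partners; unless something else is named they are given in electronic energy, in the gas phase, at ωB97M-V/def2-TZVP//B3LYP-D3(BJ)/def2-SVP. I take the two ends of the path and note a reaction energy in electronic energy between the minima at the two ends of the path at ωB97M-V/def2-TZVP//B3LYP-D3(BJ)/def2-SVP in the gas phase that comes to -26.5 kcal/mol. How high is the pass between them? The calculation gives an 8.1 kcal/mol barrier in electronic energy above the complex of the two partners at ωB97M-V/def2-TZVP//B3LYP-D3(BJ)/def2-SVP in the gas phase. The blind forecast of 12.0 kcal/mol for the barrier in electronic energy above the complex of the two partners at ωB97M-V/def2-TZVP//B3LYP-D3(BJ)/def2-SVP in the gas phase came out 3.9 kcal/mol too high.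

What goes into that pass? I split it by partner. The electronic distortion energy of partner B at B3LYP-D3(BJ)/def2-SVP in the gas phase, 5.4 kcal/mol, is smaller than that of partner A, 11.0 kcal/mol. Against that stands an electronic interaction energy of -20.6 kcal/mol between the two distorted partners at the transition state at B3LYP-D3(BJ)/def2-SVP in the gas phase.

Next, the frontier orbitals. I place the HOMO of partner A at -7.1 eV at B3LYP-D3(BJ)/def2-SVP beside the LUMO of partner B at -2.2 eV at B3LYP-D3(BJ)/def2-SVP. For the opposite pairing I take the HOMO of partner B at -8.3 eV at B3LYP-D3(BJ)/def2-SVP and the LUMO of partner A at -2.0 eV at B3LYP-D3(BJ)/def2-SVP. The gap from the HOMO of partner B to the LUMO of partner A at B3LYP-D3(BJ)/def2-SVP, 6.3 eV, is larger than the gap from the HOMO of partner A to the LUMO of partner B at B3LYP-D3(BJ)/def2-SVP, 5.0 eV.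

Now the geometry of the saddle point. It has a single imaginary frequency of 208i cm-1. Of the stretching of the two forming bonds in the imaginary mode, C4-O10 makes up 72%. I take the bonds one at a time. The optimised structure has O2-C7 measuring 1.97 Å at the transition state. The forecast of 2.25 Å for O2-C7 came out 0.28 Å too long. I go to the other contact. There the calculation has C4-O10 measuring 2.13 Å. On this contact, the forecast of 1.90 Å for C4-O10 came out 0.23 Å too short. For scale I set beside them O2-C7 measuring 1.41 Å at the product end of the path and C4-O10 measuring 1.40 Å.

Lengths alone leave me short of electrons. Before I go on, by bond order is meant the Wiberg bond order in the IAO basis, by charge the IAO charge, at B3LYP-D3(BJ)/def2-SVP. Does charge pass between the partners? Partner A has given up 0.09 e of charge at the transition state, and partner B has taken up 0.09 e of charge at the transition state.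

Now the bonds themselves. As drawn, C5-C1 rises to a double bond, and O2-C5, C1-C4 and C7-O10 each drop to a single bond. I begin with the new contacts, and the saddle point has O2-C7 with a bond order of 0.29 at the transition state and C4-O10 with a bond order of 0.18. Along the chain I read C5-C1 with a bond order of 1.25, O2-C5 with a bond order of 1.51 and C1-C4 with a bond order of 1.43. Two others belong here: C7-O10 with a bond order of 1.65 and O3-C4 with a bond order of 2.11. Along the path the bonds change in one stage.

One question remains. How far have the new bonds come? O2-C7 stands at 27% of its change in bond order at the transition state, and C4-O10 stands at 19% of its change in bond order. The two forming bonds have made 23% of their change in bond order on average. The blind forecast that the transition state would be central does not hold: the saddle point is early.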